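How high is the barrier for this step? I start from the drawing and go through it atom by atom.

`Cc1ccc2c(c1)/C(=C/c1cc[c:3]([I:4])cc1)OC2=O.[Cu:1]<-1([N:2]2CCCC2=O)<-[n]2c(-c3cccc[n]13)cccc2>>[Cu:1]<-1([c:3]2ccc(cc2)/C=C2\OC(=O)c3ccc(C)cc32)([N:2]2CCCC2=O)([I:4])<-[n]2ccccc2-c2cccc[n]21`

The neural network potential OrbMol v2 supplied the structures and energies. I read the organic partner first. I find I4 on C3, and C3 belongs to a benzene ring. That ring carries an alkene across from C3. The alkene ends on a lactone ring, which is fused to a second benzene ring, and that ring bears a methyl group.

What sits on the metal? In the starting complex Cu1 holds bipyridine and a deprotonated pyrrolidinone. Both ring nitrogens of the bipyridine are drawn to Cu1. The pyrrolidinone reaches Cu1 through N2, and N2 sits beside the carbonyl carbon of that ring. Arrows in the drawing mark ligands that give both electrons of the bond.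

Now I compare the two sides. At the end, Cu1 holds C3 and I4 and keeps its ligands. The alkene, the lactone and the methyl group stay as they were. What kind of step is this? The drawing shows an oxidative addition of an aryl halide to a neutral copper complex. Which atoms change partners? As drawn, Cu1-C3 and Cu1-I4 form while C3-I4 breaks.

The drawing leaves some things open. How do the partners sit at the start? At the start the two molecules make up a single complex. At the start the aryl halide lies beside the complex and is not bound to Cu1, so the barrier holds its whole approach. Which spin state do I take for copper? All three points were computed with paired spins, as a singlet.

Now the shape at the three points. I follow the breaking bond first. Before the step C3-I4 is 2.09 Å, at the saddle point 2.42 Å, after the step 3.03 Å. Then I turn to the atoms on the metal. Cu1-C3 moves from 2.05 Å at the transition state to 1.91 Å after the step. At the saddle point Cu1-I4 is 2.52 Å, after the step 2.49 Å. At the transition state Cu1-N2 is 1.97 Å, after the step 1.90 Å. Last, I read the angles at Cu1. At the saddle point the angle C3-Cu1-I4 is 63°, after the step 86°. The angle N2-Cu1-C3 is 94° in the transition state and 85° after the step.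

What do the energies say? OrbMol v2 was fitted to ωB97M-V/def2-TZVPD; a small network trained at that level on similar steps corrected the electronic energies. Zero-point energy is left out of the electronic energies. Barriers count from the first minimum, in gas-phase electronic energy. I land on a 25.0 kcal/mol barrier. The barrier counts from a single arrangement and conformer of the partners, and a lower one is not ruled out. The end lies 19.8 kcal/mol above the start. Copper holds one nitrogen of the chelating ligand only loosely at the end of this step.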